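`CCC(=O)[C:2]1=[CH:1][C@H:8](c2ccccc2)[N:4]=[N:6][CH2:5]1>>CCC(=O)[C:2](/[CH:1]=[CH:8]\c1ccccc1)=[CH2:5].[N:4]#[N:6]`

`O=C[C:2]1=[CH:1][C@H:8](c2ccccc2)[N:4]=[N:6][CH2:5]1>>O=C[C:2](/[CH:1]=[CH:8]\c1ccccc1)=[CH2:5].[N:4]#[N:6]`

The pair shown is made of two reactions of a single class: from left to right as drawn, a retro-Diels-Alder loss of dinitrogen from a 3,6-dihydropyridazine to a diene each time.

Both reactions have the same six-membered ring on the left-hand side, with the atoms in the order C2, C1, C8, N4, N6, C5 and back to C2. A phenyl group stands on C8, C2 and C1 share a carbon-carbon double bond, and N4 and N6 share a nitrogen-nitrogen double bond. The right-hand side of each reaction has two molecules: an open-chain diene and dinitrogen. The changes in the bonds are the same in both reactions. C8-N4 breaks and C5-N6 breaks, so neither nitrogen has a bond to carbon on the right. N6-N4, drawn double on the left, is drawn triple on the right. C8-C1 rises to a double bond, C2-C5 rises to a double bond, and C1-C2 drops to a single bond. The diene is a chain of C5, C2, C1 and C8, with C5 as its methylene end.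

One group is changed. The propanoyl member carries a propanoyl group on C2, and the formyl member carries a formyl group on C2. On both sides of each reaction, the group stands directly on C2, an atom whose bonds change. On the left, C2 is a ring atom bonded to C5, and C1 stands between C2 and C8. On the right, C2 is an inner carbon of the diene.

Reaction energies are ranked with their signs, the more negative being the lower, and not ranked at 1.0 kcal/mol or less apart; at neither level is a structure relaxed again: reactants and products stand as optimised at B3LYP-D3(BJ)/def2-SVP; only the level changes; the reaction energies stay electronic and in the gas phase; a reaction energy is, for both members, the difference between the separate, relaxed molecules of the two sides, left-hand side subtracted from right-hand side.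

The reaction energies at B3LYP/def2-SVP are -33.4 kcal/mol (the propanoyl member) and -35.4 kcal/mol (the formyl member); the formyl member's reaction energy is the lower of the two, by 2.0 kcal/mol.

The propanoyl member's reaction energy at B3LYP-D3(BJ)/def2-SVP amounts to -31.3 kcal/mol, the formyl member's to -30.8 kcal/mol: a difference of 0.5 kcal/mol, too close to call.

Run the formyl member's reaction forwards and the propanoyl member's backwards, on paper: the energy of that exchange is the formyl member's reaction energy less the propanoyl member's.

On going from B3LYP/def2-SVP to B3LYP-D3(BJ)/def2-SVP the reaction energy of the propanoyl member shifts by +2.1 kcal/mol, the one of the formyl member by +4.6 kcal/mol: the difference goes from -2.0 kcal/mol to +0.5 kcal/mol, a change of 2.5 kcal/mol.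

For 315 pairs from 253 reactions of the class, one reaction energy shifts by 4.3 kcal/mol and a pair's difference by 0.4 kcal/mol (median sizes); in eight pairs out of ten the difference changes by 0.9 kcal/mol at most; of 237 pairs with a lower member at B3LYP/def2-SVP, that member is still the lower at B3LYP-D3(BJ)/def2-SVP in 217, the other one in none, and the call is too close in 20; this pair was itself counted.

On a further pair from this class, carry the difference at B3LYP/def2-SVP over unchanged; eight times out of ten the difference at B3LYP-D3(BJ)/def2-SVP lies within 0.9 kcal/mol of that; in 217 of the 237 ranked pairs the lower member stays the same; one reaction energy alone shifts by 4.3 kcal/mol in the median, at least double the 0.4 kcal/mol of a difference; the accuracy of either level is not what these counts test.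

Held against that rule, this pair's difference changes by 2.5 kcal/mol, outside the rule's 0.9 kcal/mol; at B3LYP/def2-SVP the lower reaction energy belongs to the formyl member; at B3LYP-D3(BJ)/def2-SVP the call is too close.

How often such an estimate holds was counted on some computed cases of the class; for further cases it may hold less often.

On the same geometries the more reliable ωB97M-V/def2-TZVP gives reaction energies of -36.7 kcal/mol for the propanoyl member and -35.9 kcal/mol for the formyl member.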